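How high is the barrier of this step, and how can one saddle point carry several numbers?

Start with the drawing: `CC(=O)[N-:2]/[N+:7](C)=[N:6]/C1CC1.C[CH:5]=[CH2:3]>>CC(=O)[N:2]1[N:7](C)[N:6](C2CC2)[CH2:3][C@@H:5]1C`. N2 carries the acetyl group and the formal negative charge. N7 carries a methyl group and the formal positive charge, and N6 at the far end carries the cyclopropyl group. On the alkene, C5 bears the methyl group and C3 is the methylene end. Two bonds form, N6-C3 and N2-C5. The product holds a five-membered ring. The step drawn here, read from left to right, is a 1,3-dipolar cycloaddition of an azimine to an alkene.

From these structures, how high should the climb be? The forecaster reasoned that the acyl group on N2 would delocalize the negative charge and push the barrier upward. It reasoned that propene should push it the same way for lack of any electron-withdrawing activation. The barrier would then sit above the very low values of reactive dipoles. And the energy of the whole step? The forecaster argued that turning two pi bonds into two sigma bonds and quenching the charge separation should make the step clearly downhill. It thought that lone-pair repulsion among the three adjacent nitrogens should take back part of that gain. The forecaster reasoned that the lost acyl conjugation would do the same.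

Now to the calculation. Barriers are counted from the separated molecules; unless something else is named they are given in electronic energy, in the gas phase, at ωB97M-V/def2-TZVP//B3LYP-D3(BJ)/def2-SVP. The transition state computed for this step is the endo one. The calculation finds a 14.3 kcal/mol barrier in electronic energy above the separated molecules at ωB97M-V/def2-TZVP//B3LYP-D3(BJ)/def2-SVP in the gas phase. The blind forecast of 19.5 kcal/mol for the barrier in electronic energy above the separated molecules at ωB97M-V/def2-TZVP//B3LYP-D3(BJ)/def2-SVP in the gas phase lies 5.2 kcal/mol over the calculated value.

That count starts from the separated molecules. The complex of the two partners offers a second start. From there the saddle point stands at a 19.8 kcal/mol barrier in electronic energy above the complex of the two partners at ωB97M-V/def2-TZVP//B3LYP-D3(BJ)/def2-SVP in the gas phase. How far apart do the two zeros lie? Counted from the complex of the two partners the barrier in electronic energy at B3LYP-D3(BJ)/def2-SVP in the gas phase is 7.1 kcal/mol higher than counted from the separated molecules. One caution: in a basis of this size each partner borrows the other's basis functions once the two are close, which lowers the complex and the transition state by a few kcal/mol against the separated molecules (basis-set superposition).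

Now keep the geometries and change only the method. On the geometries optimised at B3LYP-D3(BJ)/def2-SVP, the saddle point's and those of the minima on both sides, the barrier in electronic energy above the separated molecules in the gas phase comes to 7.6 kcal/mol at B3LYP-D3(BJ)/def2-SVP, 7.4 kcal/mol at B3LYP-D3(BJ)/6-31G(d), 12.3 kcal/mol at M06-2X/6-311+G(d,p), 12.7 kcal/mol at ωB97X-D/6-311+G(d,p) and 14.3 kcal/mol at ωB97M-V/def2-TZVP. Take the shifts one at a time. Going from B3LYP-D3(BJ)/def2-SVP to B3LYP-D3(BJ)/6-31G(d)//B3LYP-D3(BJ)/def2-SVP, in electronic energy in the gas phase, moves the barrier, counted from the separated molecules, by 0.2 kcal/mol, which counts as about the same. Next, going from B3LYP-D3(BJ)/def2-SVP to M06-2X/6-311+G(d,p)//B3LYP-D3(BJ)/def2-SVP, in electronic energy in the gas phase, raises the barrier, counted from the separated molecules, by 4.7 kcal/mol. In the same way, going from B3LYP-D3(BJ)/def2-SVP to ωB97X-D/6-311+G(d,p)//B3LYP-D3(BJ)/def2-SVP, in electronic energy in the gas phase, raises the barrier, counted from the separated molecules, by 5.1 kcal/mol.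

The continuum media come last. Going from the gas phase to a conductor-like polarizable continuum model of toluene at B3LYP-D3(BJ)/def2-SVP, in electronic energy, raises the barrier, counted from the separated molecules, by 1.8 kcal/mol, and going from the gas phase to the SMD (solvation model based on density) continuum model of toluene at B3LYP-D3(BJ)/def2-SVP, in electronic energy, raises the barrier, counted from the separated molecules, by 1.4 kcal/mol. Going from the gas phase to a conductor-like polarizable continuum model of acetonitrile at B3LYP-D3(BJ)/def2-SVP, in electronic energy, raises the barrier, counted from the separated molecules, by 3.1 kcal/mol, and going from the gas phase to the SMD (solvation model based on density) continuum model of acetonitrile at B3LYP-D3(BJ)/def2-SVP, in electronic energy, raises the barrier, counted from the separated molecules, by 2.8 kcal/mol.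

Where does the step lead? The path ends with a -34.7 kcal/mol reaction energy in electronic energy between the minima at the two ends of the path at ωB97M-V/def2-TZVP//B3LYP-D3(BJ)/def2-SVP in the gas phase. It also carries a -30.2 kcal/mol reaction energy in electronic energy between the minima at the two ends of the path at B3LYP-D3(BJ)/def2-SVP in the gas phase. The two sides show a -52.2 kcal/mol reaction energy in electronic energy between the separate, relaxed molecules of the two sides at ωB97M-V/def2-TZVP//B3LYP-D3(BJ)/def2-SVP in the gas phase. The blind forecast of -29.0 kcal/mol for the reaction energy in electronic energy between the separate, relaxed molecules of the two sides at ωB97M-V/def2-TZVP//B3LYP-D3(BJ)/def2-SVP in the gas phase lies 23.2 kcal/mol over the calculated value.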